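In `C1CO[B:3]([CH2:7][CH:4]=[CH2:5])O1.CC[CH:6]=[O:8]>>CC[C@H:6]([CH2:5][CH:4]=[CH2:7])[O:8][B:3]1OCCO1`, C5-C6 and B3-O8 form and C7-B3 breaks. The molecule that carries boron holds B3 in a five-membered ring, between two oxygen atoms that a pair of methylene groups joins to each other. Outside that ring B3 bears an allyl group through its methylene carbon C7, and the chain runs on to C4 and to the terminal methylene C5, with a double bond between these two. The other molecule is propanal: its aldehyde carbon C6 carries one hydrogen and an ethyl group and is doubly bonded to O8. In the same step, C4-C5 drops to a single bond, C4-C7 rises to a double bond, and O8-C6 drops to a single bond. At the transition state B3, C7, C4, C5, C6 and O8 make up a ring of six atoms, boat in shape. In the product, B3 bears three oxygen atoms, C6 bears hydrogen, the ethyl group, C5 and O8 by single bonds, and C7 is the terminal methylene of a new carbon-carbon double bond.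

The numbers of 37 reactions of our own computing, each, as drawn, an allylboration of an aldehyde, stand together on a card (a summary in numbers, counted over reactions of one class) of this reaction's class; these reactions all pair 2-allyl-1,3,2-dioxaborolane with an aliphatic aldehyde, or a dimethyl allylic boronate with an aliphatic aldehyde or oxazole-2-carbaldehyde; of each the card counts the path that passes through a boat-shaped saddle point. Energies are electronic energies at ωB97M-V/def2-TZVP//B3LYP-D3(BJ)/def2-SVP in the gas phase; a barrier counts from the separated molecules. The card's median barrier is 11.7 kcal/mol, and eight of ten of its barriers lie between 9.1 kcal/mol and 14.3 kcal/mol. As an estimate for a member left out, the median of the others has a mean absolute error of 1.8 kcal/mol; for 62% of the members it lies within two kcal/mol. The estimate for this reaction is 11.7 kcal/mol: the median of the members beside it. This reaction's barrier from the calculation itself is 12.0 kcal/mol. Of the card's barriers eight in ten fill a range, and this one lies inside it. The estimate stands 0.3 kcal/mol too low, which is smaller than the 1.8 kcal/mol that the card errs by on the mean. At the saddle point, the card has C5-C6 between 2.22 Å and 2.38 Å in eight of ten reactions and estimates 2.28 Å; calculated: 2.23 Å; the card has B3-O8 between 1.52 Å and 1.62 Å in eight of ten reactions and estimates 1.57 Å; calculated: 1.51 Å; the card has C7-B3 between 1.72 Å and 1.81 Å in eight of ten reactions and estimates 1.77 Å; calculated: 1.78 Å.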